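`C[S@@:7](=O)[O:6][CH2:3][C:1](c1ccccc1)=[CH2:4]`

Five reacting atoms form the ring at the saddle point: S7, O6, C3, C1 and C4. I write the step out to see how they are joined. The step as drawn is `C[S@@:7](=O)[O:6][CH2:3][C:1](c1ccccc1)=[CH2:4]>>C[S@:7](=O)([CH2:4][C:1](c1ccccc1)=[CH2:3])=[O:6]`.

As drawn, from left to right, this step is a [2,3] rearrangement of an allyl sulfinate to an allyl sulfone.

I read the left side. S7 carries a methyl group, a doubly bonded oxygen and O6. O6 is bonded to the methylene carbon C3. C3 is joined to C1. C1 bears the phenyl group and a double bond to the terminal methylene C4.

Now the right side. S7 carries the methyl group, C4 and two oxygens, and O6 is one of them. I can name the changes now. C4-S7 is the new bond. C3-O6 breaks. C4-C1 drops to a single bond. C1-C3 rises to a double bond. O6-S7 rises to a double bond.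

I take the geometries as they stand. The saddle point and the minima on both sides were optimised at B3LYP-D3(BJ)/def2-SVP. Every other level here is a single point on those geometries. Three questions are open. What does each other level do to the barrier? How high is the barrier at each level? What is the reaction energy at each level?

What follows is electronic energy at B3LYP-D3(BJ)/def2-SVP in the gas phase wherever nothing else is named, with each barrier counted from the reactant at its lowest located minimum.

I start with the dispersion term on its own. At B3LYP-D3(BJ)/def2-SVP, in electronic energy, the D3(BJ) dispersion term lowers the barrier, counted from the reactant at its lowest located minimum, by 1.2 kcal/mol.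

Now I keep the functional and change the basis set. Going from B3LYP-D3(BJ)/def2-SVP to B3LYP-D3(BJ)/def2-TZVP//B3LYP-D3(BJ)/def2-SVP, in electronic energy in the gas phase, lowers the barrier, counted from the reactant at its lowest located minimum, by 7.3 kcal/mol.

Next I return to the basis set of the geometry and change the functional. Going from B3LYP-D3(BJ)/def2-SVP to PBE0-D3(BJ)/def2-SVP//B3LYP-D3(BJ)/def2-SVP, in electronic energy in the gas phase, raises the barrier, counted from the reactant at its lowest located minimum, by 1.5 kcal/mol.

Then I change both functional and basis set. Going from B3LYP-D3(BJ)/def2-SVP to ωB97X-D/6-311+G(d,p)//B3LYP-D3(BJ)/def2-SVP, in electronic energy in the gas phase, raises the barrier, counted from the reactant at its lowest located minimum, by 3.2 kcal/mol.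

That settles the shifts. I turn to the barriers themselves, in the same order of levels. With the saddle point and the minima on both sides kept as optimised at B3LYP-D3(BJ)/def2-SVP, the barrier in electronic energy above the reactant at its lowest located minimum in the gas phase comes to 36.1 kcal/mol at B3LYP-D3(BJ)/def2-SVP, 37.3 kcal/mol at B3LYP/def2-SVP, 28.8 kcal/mol at B3LYP-D3(BJ)/def2-TZVP, 37.6 kcal/mol at PBE0-D3(BJ)/def2-SVP and 39.3 kcal/mol at ωB97X-D/6-311+G(d,p).

One question remains, and it concerns the two ends of the step. I start with a 3.7 kcal/mol reaction energy in electronic energy between the separate, relaxed molecules of the two sides at B3LYP-D3(BJ)/def2-SVP in the gas phase. Next I note a 4.7 kcal/mol reaction energy in electronic energy between the separate, relaxed molecules of the two sides at B3LYP/def2-SVP//B3LYP-D3(BJ)/def2-SVP in the gas phase. I go on to a -11.1 kcal/mol reaction energy in electronic energy between the separate, relaxed molecules of the two sides at B3LYP-D3(BJ)/def2-TZVP//B3LYP-D3(BJ)/def2-SVP in the gas phase. Then comes a -0.4 kcal/mol reaction energy in electronic energy between the separate, relaxed molecules of the two sides at PBE0-D3(BJ)/def2-SVP//B3LYP-D3(BJ)/def2-SVP in the gas phase. I end on a -1.7 kcal/mol reaction energy in electronic energy between the separate, relaxed molecules of the two sides at ωB97X-D/6-311+G(d,p)//B3LYP-D3(BJ)/def2-SVP in the gas phase. Outside that comparison, ωB97M-V/def2-TZVP, which benchmarks usually find more accurate, gives this step a barrier of 36.5 kcal/mol and a reaction energy of -11.1 kcal/mol on the same geometries.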